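A: The forecaster could see the structures, the bonds that change, the level and the medium, and it could see no number of the calculation. The step as drawn is `c1c(c(N)nc2c1c[n:8]cn2)-c1cccc(C)c1C.[Br:4][CH2:3]c1ccc(F)cc1>>Nc1c(-c2cccc(c2C)C)cc2c[n+:8]([CH2:3]c3ccc(F)cc3)cnc2n1.[Br-:4]`.

B: What kind of step is that?

A: In kind, the step is a displacement of halide from an alkyl halide by a pyridine-type ring nitrogen.

B: What changes between the two sides?

A: The N8-C3 bond forms and the C3-Br4 bond breaks. Both reactants are neutral, and the products are a ring cation and a bromide anion.

B: How did the forecaster get to a barrier?

A: The forecaster reasoned that charge would separate between reactants and products. It argued that nothing around the molecules would shelter the departing bromide, and it judged that this would be the main cost.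

B: Anything in the step's favour?

A: The forecaster thought the benzylic carbon would help, and it thought bromide would leave readily. It judged N8 to be a nucleophile comparable to pyridine. It expected an added free energy cost for joining two molecules into one.

B: And the lengths at the saddle point?

A: The forecaster expected C3-Br4 to be strongly stretched. It reasoned that substantial N8-C3 bonding would be needed for the ion pair to gain from its own Coulomb attraction. It expected N8-C3 to be fairly short, but it expected a benzylic centre to keep that bond a little looser than at a methyl centre.

B: What stands behind the numbers?

A: The origin of both geometries and energies is OrbMol v2, a neural network potential. Gas-phase free energy (298 K, 1 atm, low modes treated after Grimme) is meant, measured from the isolated molecules, unless noted.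

B: How high is the step?

A: The calculation finds a barrier of 38.1 kcal/mol. The blind forecast of 31.0 kcal/mol for the barrier proved 7.1 kcal/mol too low. The path was traced from one initial conformer.

B: What does the transition state look like at C3?

A: GFN2-xTB gave the Wiberg bond orders and the charges. The saddle point shows an angle N8-C3-Br4 of 165° in the transition structure. Its two changing bonds carry a bond order of 0.39 for N8-C3 at the saddle point and a bond order of 0.41 for C3-Br4.

B: Now the bond to bromine.

A: The fluorobenzyl bromide shows a C3-Br4 length of 1.96 Å at the reactant end. Next comes a C3-Br4 distance of 2.59 Å at the transition state. The forecast of 2.55 Å for C3-Br4 proved 0.04 Å too short.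

B: And the bond to nitrogen?

A: The product cation shows N8-C3 of length 1.48 Å at the path's product end. Beside that stands an N8-C3 distance of 1.93 Å at the saddle. The guess of 2.03 Å for N8-C3 proved 0.10 Å too long. The potential mimics ωB97M-V in def2-TZVPD.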